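The ethoxy member: `CCO[C:1]1=[CH:7][C@@H:5](c2ccccc2)[S:9](=O)(=O)[CH2:2]1>>CCO[C:1](/[CH:7]=[CH:5]\c1ccccc1)=[CH2:2].O=[S:9]=O`

The trifluoroacetyl member: `O=C(C(F)(F)F)[C:1]1=[CH:7][C@H:5](c2ccccc2)[S:9](=O)(=O)[CH2:2]1>>O=C(C(F)(F)F)[C:1](/[CH:7]=[CH:5]\c1ccccc1)=[CH2:2].O=[S:9]=O`

The two reactions drawn here belong to one class: read from left to right, each is a cheletropic loss of sulfur dioxide from a 3-sulfolene to a diene.

Same in both: the ring and everything that happens to it. Each reactant is a five-membered ring of one sulfur and four carbons, and the sulfur carries two oxygens. Walking round from sulfur, the ring runs S9, C2, C1, C7, C5 and back to S9. C2 is a methylene, C1 and C7 share the ring's double bond, and C5 bears a phenyl group and one hydrogen.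

Two bonds break: C5-S9 and C2-S9. Sulfur leaves with its two oxygens as sulfur dioxide, the second product of each reaction. C7-C1 drops to a single bond. C5-C7 rises to a double bond, and so does C1-C2. The carbon product is an open chain running C2, C1, C7, C5, with a terminal methylene at C2 and the phenyl group still on C5.

What differs is the one group on C1. In the ethoxy member it is an ethoxy group, bound through its oxygen. In the trifluoroacetyl member it is a trifluoroacetyl group, bound through its carbonyl carbon, which also bears a trifluoromethyl group. C1 has no bond to sulfur, so it loses none, but it is bonded directly to C2, which does. C1 is also the atom shared by C7-C1 and C1-C2. Nothing inside the group changes, and it stays on C1 in the diene.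

Each structure is optimised at B3LYP-D3(BJ)/def2-SVP, and the harmonic frequencies are computed on it at the same level; a barrier means, for both members, the height above the reactant at its lowest located minimum; at 1.0 kcal/mol or less a gap counts as too close to call; the level and the medium stay the same throughout: B3LYP-D3(BJ)/def2-SVP, in the gas phase; to get the zero-point-corrected energy, the harmonic vibrations' zero-point energy is added to the electronic energy.

The ethoxy member's barrier stands at 18.3 kcal/mol and the trifluoroacetyl member's at 19.9 kcal/mol in electronic energy; between the two lies a gap of 1.6 kcal/mol, the ethoxy member being the lower.

In the zero-point-corrected energy, the ethoxy member has a barrier of 16.7 kcal/mol and the trifluoroacetyl member one of 18.1 kcal/mol; between the two lies a gap of 1.4 kcal/mol, the ethoxy member being the lower.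

With the change of the kind of energy the ethoxy member's barrier moves by -1.6 kcal/mol and the trifluoroacetyl member's by -1.8 kcal/mol; taken as the trifluoroacetyl member's barrier less the ethoxy member's, the gap is +1.6 kcal/mol in electronic energy and +1.4 kcal/mol in the zero-point-corrected energy, a move of 0.2 kcal/mol.

For the 397 pairs counted in this class, which 293 reactions make up, by size, the median move is 1.9 kcal/mol for a barrier and 0.2 kcal/mol for a gap, and eight gaps of ten move by 0.3 kcal/mol or less; of the 225 pairs whose gap is called in electronic energy, the order in the zero-point-corrected energy is the same in 211, the reverse in none and too close to call in 14; this pair is one of those counted.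

If a further pair of this class is in question, what the gap is in electronic energy serves as the estimate in the zero-point-corrected energy, and eight of ten stay within 0.3 kcal/mol of that; against a gap's 0.2 kcal/mol, a barrier's own median move is 1.9 kcal/mol: twice as much or more; these numbers leave aside how near the harmonic treatment comes to the truth.

For this pair the gap's move is 0.2 kcal/mol: within the 0.3 kcal/mol that covers eight cases of ten; the ethoxy member has the lower barrier in electronic energy and in the zero-point-corrected energy alike: the order holds.

How often such an estimate holds was counted on some computed cases of the class; for further cases it may hold less often.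

Outside that comparison, on the same geometries, the more reliable ωB97M-V/def2-TZVP gives electronic barriers of 34.9 kcal/mol for the ethoxy member and 35.4 kcal/mol for the trifluoroacetyl member. By those values the two barriers are too close to rank. With zero-point energy, by the same corrections as above, they become 33.3 kcal/mol for the ethoxy member and 33.6 kcal/mol for the trifluoroacetyl member, so there the two barriers are too close to rank.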